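I look at the drawing first: `FC(F)(F)[C:6](=[NH:5])[O:2][CH2:1]/[CH:7]=[CH:9]\c1ccccc1Cl>>FC(F)(F)[C:6]([NH:5][C@@H:9](c1ccccc1Cl)[CH:7]=[CH2:1])=[O:2]`. C6 bears the trifluoromethyl group. N5 is double-bonded to C6 and carries one hydrogen. O2 is single-bonded to C6 and sits on the methylene C1. C1 is joined to C7, and C7 is double-bonded to C9. C9 bears an ortho-chlorophenyl ring, and that ring stands cis to C1 across C7-C9.

As drawn, from left to right, this step is a [3,3]-sigmatropic rearrangement of an allylic imidate to an amide (the Overman type).

I write down the bonds. N5-C9 forms. O2-C1 breaks. C6-O2 rises to a double bond, and so does C1-C7. N5-C6 drops to a single bond, and so does C7-C9. The calculation has the reacting atoms in a ring of six atoms, a chair. I commit to that picture.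

Now the forecaster's reasoning, before any energy. The forecaster reasoned that the trifluoromethyl group would make N5 a poorer nucleophile. It reasoned that the same group would make the imidate a better leaving partner from oxygen. It judged the net effect on the barrier to be roughly neutral. The forecaster thought the cis aryl group on C9 would be forced into a pseudo-axial position in the chair. It expected a real penalty from that position. The forecaster reasoned that trading the imidate for the amide would be a large gain. It expected the lost conjugation between alkene and aryl ring to count against that gain. It thought relief of the cis geometry would partly compensate. It concluded that the step should run downhill.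

I need an energy now. What follows is electronic energy at ωB97M-V/def2-TZVP on geometries from B3LYP-D3(BJ)/def2-SVP in the gas phase wherever nothing else is named, with each barrier counted from the reactant at its lowest located minimum. The climb comes out as a 38.9 kcal/mol barrier in electronic energy above the reactant at its lowest located minimum at ωB97M-V/def2-TZVP//B3LYP-D3(BJ)/def2-SVP in the gas phase. The blind forecast of 30.0 kcal/mol for the barrier in electronic energy above the reactant at its lowest located minimum at ωB97M-V/def2-TZVP//B3LYP-D3(BJ)/def2-SVP in the gas phase lies 8.9 kcal/mol under the calculated value.

I go on, one kind of energy at a time. Zero-point energy comes in first, and I write a 37.3 kcal/mol barrier in electronic energy with zero-point energy above the reactant at its lowest located minimum at ωB97M-V/def2-TZVP//B3LYP-D3(BJ)/def2-SVP in the gas phase. The enthalpy of activation is the heat needed at constant pressure to carry the reactant to the saddle point. For this step I note a 37.0 kcal/mol barrier in enthalpy above the reactant at its lowest located minimum at ωB97M-V/def2-TZVP//B3LYP-D3(BJ)/def2-SVP in the gas phase. Free energy is next, with a 39.0 kcal/mol barrier in free energy (harmonic, 1 atm) above the reactant at its lowest located minimum at ωB97M-V/def2-TZVP//B3LYP-D3(BJ)/def2-SVP in the gas phase. I turn to the treatment of the low modes and find a 38.3 kcal/mol barrier in free energy (low modes after Grimme, 1 atm) above the reactant at its lowest located minimum at ωB97M-V/def2-TZVP//B3LYP-D3(BJ)/def2-SVP in the gas phase. The standard state remains. Here I have a 39.0 kcal/mol barrier in free energy (harmonic, 1 M) above the reactant at its lowest located minimum at ωB97M-V/def2-TZVP//B3LYP-D3(BJ)/def2-SVP in the gas phase. Beside it I put a 38.3 kcal/mol barrier in free energy (low modes after Grimme, 1 M) above the reactant at its lowest located minimum at ωB97M-V/def2-TZVP//B3LYP-D3(BJ)/def2-SVP in the gas phase.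

Where does the step lead? It ends with a reaction energy of -22.3 kcal/mol in electronic energy between the minima at the two ends of the path at ωB97M-V/def2-TZVP//B3LYP-D3(BJ)/def2-SVP in the gas phase. I add a reaction energy of -23.0 kcal/mol in electronic energy between the minima at the two ends of the path at B3LYP-D3(BJ)/def2-SVP in the gas phase. I finish with a reaction energy of -14.9 kcal/mol in electronic energy between the separate, relaxed molecules of the two sides at ωB97M-V/def2-TZVP//B3LYP-D3(BJ)/def2-SVP in the gas phase. The blind forecast of -16.0 kcal/mol for the reaction energy in electronic energy between the separate, relaxed molecules of the two sides at ωB97M-V/def2-TZVP//B3LYP-D3(BJ)/def2-SVP in the gas phase lies 1.1 kcal/mol under the calculated value and counts as a hit.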